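`C[CH2:9][C@H:7](CC(F)F)[N+:8](C)(C)[O-:6]>>C/[CH:9]=[CH:7]/CC(F)F.C[N:8](C)[OH:6]`

`C[CH2:9][C@@H:7](CC(F)(F)F)[N+:8](C)(C)[O-:6]>>C/[CH:9]=[CH:7]/CC(F)(F)F.C[N:8](C)[OH:6]`

The two reactions drawn here belong to one class: read from left to right, each is a Cope elimination.

One group separates the two structures: the difluoromethyl member carries a difluoromethyl group where the trifluoromethyl member carries a trifluoromethyl group. Each reactant is a tertiary amine oxide. N8 bears two methyl groups and O6, with a formal positive charge on N8 and a formal negative charge on O6. The fourth bond of N8 goes to C7, which also carries one hydrogen, C9 and a methylene carbon. C9 is the methylene carbon of an ethyl group, and H9 is one of its hydrogens. The changed group is attached to the methylene carbon on C7, so it stands on no reacting atom and next to none: that one carbon lies between the group and C7. In both reactions, the H9-O6 bond forms, and the H9-C9 and C7-N8 bonds break. C9-C7 rises to a double bond. One product of each reaction is an alkene, drawn trans, with a methyl group on C9 and the fluorinated side chain on C7. The other, the same in both, is dimethylhydroxylamine, in which N8 keeps its two methyl groups and O6 now carries the former H9.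

Both kinds of energy are computed on one set of geometries, optimised at B3LYP-D3(BJ)/def2-SVP, with the harmonic frequencies from there; the zero of both barriers is the reactant at its lowest located minimum; the numbers compared are barriers at B3LYP-D3(BJ)/def2-SVP in the gas phase; two barriers that lie 1.0 kcal/mol or less apart count as too close to call; zero-point-corrected means that the zero-point energy of the harmonic vibrations is added to the electronic energy.

In electronic energy, the difluoromethyl member has a barrier of 18.7 kcal/mol and the trifluoromethyl member one of 17.3 kcal/mol: the trifluoromethyl member has the lower barrier, by 1.4 kcal/mol.

The barriers in the zero-point-corrected energy are 14.0 kcal/mol for the difluoromethyl member and 13.0 kcal/mol for the trifluoromethyl member: the two lie 1.0 kcal/mol apart, too close to call.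

Between electronic energy and the zero-point-corrected energy the two barriers move by -4.7 kcal/mol (the difluoromethyl member) and -4.3 kcal/mol (the trifluoromethyl member); the gap between the two, counted as the trifluoromethyl member's barrier less the difluoromethyl member's, changes from -1.4 kcal/mol to -1.0 kcal/mol, by 0.4 kcal/mol.

Taking the counted pairs of the class together, 65 pairs of 82 reactions, a gap moves by 0.4 kcal/mol in the median where a barrier moves by 4.3 kcal/mol (sizes alone), and by 0.7 kcal/mol or less in eight pairs of ten; the order that is called in electronic energy, in 57 pairs, stands in the zero-point-corrected energy in 56, is turned round in none and is too close to call in 1; this pair is among those counted.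

Should a further pair of this class come up, take the gap in electronic energy as the estimate of the gap in the zero-point-corrected energy, usually to within 0.7 kcal/mol; against a gap's 0.4 kcal/mol, a barrier's own median move is 4.3 kcal/mol: twice as much or more; how true the harmonic treatment is lies outside these numbers.

The gap of this pair moves by 0.4 kcal/mol, which lies within the 0.7 kcal/mol that covers eight cases of ten; the order of the two is called in electronic energy and too close to call in the zero-point-corrected energy.

How often such an estimate holds was counted on some computed cases of the class; for further cases it may hold less often.

The electronic barriers are better taken from ωB97M-V/def2-TZVP, which on the same geometries gives 26.6 kcal/mol for the difluoromethyl member and 26.7 kcal/mol for the trifluoromethyl member. By those values the two barriers are too close to rank.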